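The nitrone `[CH2:3]=[N+:4]([O-:7])c1ccccc1` carries a phenyl group on N4, and the nitrone `[CH2:3]=[N+:4]([O-:7])C1CC1` carries a cyclopropyl group, a three-membered ring, on the same atom. Both meet the same alkyne, `C[C:6]#[C:1]COC`, which has a methyl group on C6 and a methoxymethyl group on C1. Each nitrone has a double bond C3-N4, a formal positive charge on N4 and a formal negative charge on O7. The reactions as drawn are `c1ccc([N+:4](=[CH2:3])[O-:7])cc1.COC[C:1]#[C:6]C>>COC[C:1]1=[C:6](C)[CH2:3][N:4](c2ccccc2)[O:7]1` for the phenyl member and `C1CC1[N+:4](=[CH2:3])[O-:7].COC[C:1]#[C:6]C>>COC[C:1]1=[C:6](C)[CH2:3][N:4](C2CC2)[O:7]1` for the cyclopropyl member. C3-C6 forms and O7-C1 forms in the same step, and the product ring holds the five atoms O7, C1, C6, C3 and N4. C3-N4 drops to a single bond, and the triple bond C6-C1 becomes a double bond. N4 gains no new bond, yet it is joined directly to C3 and to O7, the two nitrone atoms that do. The varied group stands one bond away from both.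

The forecaster reasoned that the nitrone would be conjugated into the phenyl ring, with its charges spread over the ring and the separated molecule lowered in energy, but it was mistaken about the charges, which resonance cannot move into a ring attached at N4, the middle atom of the dipole. It expected this conjugation to be largely sacrificed at the transition state as the double bond C3-N4 turned into a single bond, and the barrier of the phenyl member should rise as a result. The forecaster argued that a cyclopropyl group could not conjugate in the same way, and that this nitrone would keep its localized dipole and be the more reactive partner. The forecaster concluded that the cyclopropyl member would have the lower barrier and guessed a size for the gap.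

What follows is electronic energy at ωB97M-V/def2-TZVP on geometries from B3LYP-D3(BJ)/def2-SVP in the gas phase, with each barrier counted from the separated molecules, wherever nothing else is named. The blind forecast that the cyclopropyl member would have the lower barrier does not hold: the barrier in electronic energy above the separated molecules at ωB97M-V/def2-TZVP//B3LYP-D3(BJ)/def2-SVP in the gas phase for the phenyl member, 10.4 kcal/mol, is lower than that for the cyclopropyl member, 14.2 kcal/mol. In the calculation, the barrier in electronic energy above the separated molecules at ωB97M-V/def2-TZVP//B3LYP-D3(BJ)/def2-SVP in the gas phase of the cyclopropyl member lies 3.8 kcal/mol above that of the phenyl member. The blind forecast of 2.0 kcal/mol for the gap by which the cyclopropyl member would lie below the other, both barriers taken in electronic energy above the separated molecules at ωB97M-V/def2-TZVP//B3LYP-D3(BJ)/def2-SVP in the gas phase, came out 5.8 kcal/mol too large.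

At each transition state the reacting atoms form a ring of five atoms. The two structures can now be read bond by bond, beginning with the new bonds at the atoms joined to N4. At the carbon end of the nitrone, C3-C6 at the transition state of the phenyl member, 2.18 Å, is longer than that bond at the transition state of the cyclopropyl member, 2.12 Å. At the oxygen end, O7-C1 at the transition state of the cyclopropyl member, 2.17 Å, is shorter than that bond at the transition state of the phenyl member, 2.21 Å. The bond orders are of Wiberg's kind, in the IAO basis and the charges are IAO charges, at B3LYP-D3(BJ)/def2-SVP. For the charges on the four atoms that gain a bond, the two members are about the same in the charge on C3, the charge on O7, the charge on C6 and the charge on C1, all at the transition state. Along the path, the transition state is early in both members. At the end of the step, the reaction energy in electronic energy between the separate, relaxed molecules of the two sides at ωB97M-V/def2-TZVP//B3LYP-D3(BJ)/def2-SVP in the gas phase for the phenyl member, -52.6 kcal/mol, is lower than that for the cyclopropyl member, -50.2 kcal/mol. A second pair of barriers closes the comparison: the barrier in electronic energy above the separated molecules at B3LYP-D3(BJ)/def2-SVP in the gas phase for the cyclopropyl member, 9.3 kcal/mol, is higher than that for the phenyl member, 5.2 kcal/mol.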